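Here is what we have on the board: `Clc1cccc([C:4]#[N+:8][O-:7])c1.CO[C:3]#[CH:5]>>CO[c:3]1[o:7][n:8][c:4](-c2cccc(Cl)c2)[cH:5]1`. C4 carries the chlorophenyl ring and starts the chain C4, N8, O7, with a formal plus on N8 and a formal minus on O7. On the alkyne, C3 carries the methoxy group through its oxygen and C5 carries one hydrogen. The drawn product keeps the methoxy group on C3 and the chlorophenyl ring on C4, in a five-membered ring where O7 and N8 are neighbours. So we draw C4-C5 and O7-C3 as the two new bonds.

As drawn, from left to right, this step is a 1,3-dipolar cycloaddition of a nitrile oxide to an alkyne.

The forecaster reasoned that the methoxy group would push electron density toward C5 and that this end should pair with C4 to lower the barrier. It also expected a cost from bending the linear dipole and distorting the alkyne. It thought bending should lose the conjugation of the dipole with the aryl ring, and that this would offset part of the gain. The forecaster reasoned that two pi bonds would be traded for two sigma bonds. It expected the new ring to add further stabilization, and it expected a step that runs downhill.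

We want a number for the climb now. The setting, unless another is named: electronic energy, ωB97M-V/def2-TZVP//B3LYP-D3(BJ)/def2-SVP, the gas phase, with a barrier measured from the separated molecules. At the saddle point the reacting atoms form a ring of five atoms. The calculation gives that saddle point a 13.4 kcal/mol barrier at ωB97M-V/def2-TZVP//B3LYP-D3(BJ)/def2-SVP in the gas phase, in electronic energy, above the separated molecules. The blind forecast of 12.0 kcal/mol for the barrier in electronic energy above the separated molecules at ωB97M-V/def2-TZVP//B3LYP-D3(BJ)/def2-SVP in the gas phase turned out 1.4 kcal/mol too low, which counts as a hit.

How does the number move with the method? Keeping the structures of the saddle point and of the minima on both sides as B3LYP-D3(BJ)/def2-SVP gave them, the barrier in electronic energy above the separated molecules in the gas phase is 7.9 kcal/mol at B3LYP-D3(BJ)/def2-SVP, 11.7 kcal/mol at M06-2X/6-31G(d), 8.5 kcal/mol at PBE0-D3(BJ)/def2-SVP, 10.5 kcal/mol at PBE0-D3(BJ)/def2-TZVP and 13.4 kcal/mol at ωB97M-V/def2-TZVP. Let us hold the alternatives one by one against the level that made the geometries. We begin with the first of them: going from B3LYP-D3(BJ)/def2-SVP to M06-2X/6-31G(d)//B3LYP-D3(BJ)/def2-SVP, in electronic energy in the gas phase, raises the barrier, counted from the separated molecules, by 3.8 kcal/mol. The second alternative comes next: going from B3LYP-D3(BJ)/def2-SVP to PBE0-D3(BJ)/def2-SVP//B3LYP-D3(BJ)/def2-SVP, in electronic energy in the gas phase, moves the barrier, counted from the separated molecules, by 0.6 kcal/mol: the two values count as about the same. The third completes the set: going from B3LYP-D3(BJ)/def2-SVP to PBE0-D3(BJ)/def2-TZVP//B3LYP-D3(BJ)/def2-SVP, in electronic energy in the gas phase, raises the barrier, counted from the separated molecules, by 2.6 kcal/mol.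

Now we wrap the molecules in a continuum. With the first medium, the barrier, counted from the separated molecules, rises by 1.4 kcal/mol on the way from the gas phase into a conductor-like polarizable continuum model of toluene, at B3LYP-D3(BJ)/def2-SVP, in electronic energy. For the same medium under the second model, the barrier, counted from the separated molecules, rises by 1.7 kcal/mol on the way from the gas phase into the SMD (solvation model based on density) continuum model of toluene, at B3LYP-D3(BJ)/def2-SVP, in electronic energy. We then change the medium: the barrier, counted from the separated molecules, rises by 2.5 kcal/mol on the way from the gas phase into a conductor-like polarizable continuum model of acetonitrile, at B3LYP-D3(BJ)/def2-SVP, in electronic energy. The second model of that medium closes the set: the barrier, counted from the separated molecules, rises by 2.3 kcal/mol on the way from the gas phase into the SMD (solvation model based on density) continuum model of acetonitrile, at B3LYP-D3(BJ)/def2-SVP, in electronic energy.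

Where does the step lead? The path shows a -84.0 kcal/mol reaction energy at B3LYP-D3(BJ)/def2-SVP in the gas phase, in electronic energy, between the minima at the two ends of the path. We reach a -90.2 kcal/mol reaction energy at ωB97M-V/def2-TZVP//B3LYP-D3(BJ)/def2-SVP in the gas phase, in electronic energy, between the minima at the two ends of the path. The step also has a -95.5 kcal/mol reaction energy at ωB97M-V/def2-TZVP//B3LYP-D3(BJ)/def2-SVP in the gas phase, in electronic energy, between the separate, relaxed molecules of the two sides. The blind forecast of -66.0 kcal/mol for the reaction energy in electronic energy between the separate, relaxed molecules of the two sides at ωB97M-V/def2-TZVP//B3LYP-D3(BJ)/def2-SVP in the gas phase turned out 29.5 kcal/mol too high.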